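In `COC(=O)C[C:1](=[CH2:2])[N-:5][N+:7]#[C:8]C>>COC(=O)C[C:1]1=[N:5][N:7]=[C:8](C)[CH2:2]1` a methyl group sits on C8 and two hydrogens on C2, while C1, the neighbour of C2, bears a side chain of one methylene unit ending in a methyl ester group. The step drawn here, read from left to right, is a 1,5-electrocyclisation of an N-vinyl nitrile imine.

What is the molecule on the left? It is an open chain of five atoms with carbon at both ends: C2, C1, N5, N7 and C8. C2 is joined to C1 by a double bond, and N7 to C8 by a triple bond. N5 carries a formal negative charge and N7 a formal positive one.

What is the molecule on the right? It is a five-membered ring of three carbons and two adjacent nitrogens, with no formal charges, and its two double bonds both join carbon to nitrogen.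

Which bonds differ between the two sides? C8-C2 is the one new bond, and it closes the ring between the two ends of the chain. No bond between two atoms is lost. In the drawing, C1-C2 drops to a single bond, N5-C1 rises to a double bond, and C8-N7 drops to a double bond.

Reaction energies are differences between the reactant and the product, each at its lowest located minimum; the energies are electronic, in the gas phase; both levels are run on one set of geometries, from B3LYP-D3(BJ)/def2-SVP.

At B3LYP-D3(BJ)/def2-SVP this step's reaction energy is -40.4 kcal/mol; at ωB97M-V/def2-TZVP it is -52.1 kcal/mol; that is a shift of -11.7 kcal/mol.

Among the 133 steps counted for this class, the shift has its median at -11.2 kcal/mol; -12.4 kcal/mol to -10.3 kcal/mol holds eight of ten; this step is among those counted and lies inside that span.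

As to a further step of the class, take 11.2 kcal/mol off the value at B3LYP-D3(BJ)/def2-SVP, and the result estimates that step's reaction energy at ωB97M-V/def2-TZVP, allowing 1.2 kcal/mol, as far as that span reaches from the median; that margin is on the change of level alone.

For this step the rule yields -40.4 kcal/mol less 11.2 kcal/mol, that is -51.6 kcal/mol, where ωB97M-V/def2-TZVP gives -52.1 kcal/mol, 0.5 kcal/mol away, inside the margin.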